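Two molecules go in on both paths: the nitrone `C=CC[N+:6](=[CH2:3])[O-:7]` and the alkyne `C[C:5]#[C:4]SC`. What differs is which alkyne carbon goes to which end of the nitrone. The nitrone reacts through its methylene carbon C3, double-bonded to N6, and through O7, with the positive formal charge on N6 and the negative one on O7. The allyl group on N6 takes no part, and its carbon-carbon double bond stands unchanged on both sides of the reaction. The alkyne offers the two carbons of its triple bond: C4, which carries the methylthio group, and C5, which carries the methyl group. Each reacting end of the nitrone has to bond to one alkyne carbon, and there are two ways to pair them up.

On the methylthio-bearing carbon at oxygen path, C3-C5 forms and O7-C4 forms, as in `C=CC[N+:6](=[CH2:3])[O-:7].CS[C:4]#[C:5]C>>C=CC[N:6]1[CH2:3][C:5](C)=[C:4](SC)[O:7]1`, and the product is `C=CC[N:6]1[CH2:3][C:5](C)=[C:4](SC)[O:7]1`. On the methylthio-bearing carbon at carbon path the pairing is swapped: C3-C4 forms and O7-C5 forms, as in `C=CC[N+:6](=[CH2:3])[O-:7].CS[C:4]#[C:5]C>>C=CC[N:6]1[CH2:3][C:4](SC)=[C:5](C)[O:7]1`, and the product is `C=CC[N:6]1[CH2:3][C:4](SC)=[C:5](C)[O:7]1`. Two bonds form on each path and none breaks as drawn. In each product, C3-N6 has dropped to a single bond and C4-C5 stands as a double bond, inside a five-membered ring of N6, O7, C3, C4 and C5. The two rings carry the same groups in different places: in one the methylthio group stands on the ring carbon bonded to oxygen, in the other on the ring carbon bonded to C3. For someone who wants one of these rings, the question is where that group ends up.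

How high is the barrier on each path? Which pairing has the lower one, and by how much? And what sets the two transition states apart?

Start with the barriers. What follows is electronic energy at ωB97M-V/def2-TZVP on geometries from B3LYP-D3(BJ)/def2-SVP in the gas phase wherever nothing else is named, with each barrier counted from the separated molecules. Setting the two pairings side by side, going from the methylthio-bearing carbon at carbon path to the methylthio-bearing carbon at oxygen path raises the barrier in electronic energy above the separated molecules at ωB97M-V/def2-TZVP//B3LYP-D3(BJ)/def2-SVP in the gas phase by 3.3 kcal/mol, from 10.4 kcal/mol to 13.7 kcal/mol. With those two barriers in hand, the methylthio-bearing carbon at carbon path is favoured over the methylthio-bearing carbon at oxygen path, of the paths computed.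

Now to the two transition states. For what comes next, the bond orders are of Wiberg's kind, in the IAO basis and the charges are IAO charges, at B3LYP-D3(BJ)/def2-SVP. On both paths, the reacting atoms form a ring of five atoms at the transition state: C3, N6, O7, C4 and C5. How far along is each one? The transition state is early in both paths. The next check is the two forming bonds and the nitrone end of the ring: the two paths are about the same in the mean share of their change in bond order that the two forming bonds have made, the charge on C3 and the charge on O7, all at the transition state.

Then to what differs. Do the two new bonds come along evenly? Synchronicity measures exactly that, and here the synchronicity at the transition state of the methylthio-bearing carbon at carbon path, 0.94, is larger than that at the transition state of the methylthio-bearing carbon at oxygen path, 0.81. Looking at the bonds one by one, at the transition state of the methylthio-bearing carbon at carbon path, C3-C4 and O7-C5 are about equally far along.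

The two alkyne carbons are the atoms that change partners between the paths. Where does the charge sit on them? The optimised structures carry -0.20 e on C4 at the transition state of the methylthio-bearing carbon at oxygen path and -0.09 e on C5. Beside these stand -0.29 e on C4 at the transition state of the methylthio-bearing carbon at carbon path and 0.01 e on C5.

What about the finished rings? Comparing the two products with the starting molecules, the reaction energy in electronic energy between the separate, relaxed molecules of the two sides at ωB97M-V/def2-TZVP//B3LYP-D3(BJ)/def2-SVP in the gas phase on the methylthio-bearing carbon at carbon path, -53.0 kcal/mol, is lower than that on the methylthio-bearing carbon at oxygen path, -50.9 kcal/mol.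

One more look at the barriers, on the geometry's own footing: The barrier in electronic energy above the separated molecules at B3LYP-D3(BJ)/def2-SVP in the gas phase on the methylthio-bearing carbon at oxygen path, 7.5 kcal/mol, is higher than that on the methylthio-bearing carbon at carbon path, 5.6 kcal/mol.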